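The question is which bonds change in `C[N:6]([C:3](c1cccc([N+](=O)[O-])c1)=[O:9])[SiH:4](C)C>>C/[N:6]=[C:3](\c1cccc([N+](=O)[O-])c1)[O:9][SiH:4](C)C`, and what the calculation says of the barrier of this step and of a next step of its class.

Si4-O9 has to be made and Si4-N6 has to be broken. As drawn, from left to right, this step is a 1,3-shift of a silyl group from nitrogen to oxygen.

The reactant is a tertiary amide. Its nitrogen, N6, carries three groups: a methyl group, the dimethylsilyl group through Si4, and the acyl carbon C3. C3 is the carbonyl carbon: it holds O9 by a double bond, and its third neighbour is an aromatic ring with a nitro group in the meta position. Si4 bears one hydrogen and two methyl groups besides its bond to N6. O9 is bonded to C3 alone and carries no other group. The four reacting atoms have no formal charge; the one pair of formal charges in the molecule lies within the nitro group, on its nitrogen and on one of its oxygens.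

Two further bonds change their order: N6-C3 rises to a double bond and C3-O9 drops to a single bond. The hydrogen and the two methyl groups remain on Si4, the methyl group remains on N6, and the aromatic ring remains on C3.

The product is a silyl imidate. New in it are the Si4-O9 bond and the N6-C3 double bond: O9 now bears the dimethylsilyl group and C3, while N6 bears the methyl group and C3, with no silicon attached.

On geometries from B3LYP-D3(BJ)/def2-SVP throughout: electronic energies in the gas phase, with barriers from the reactant at its lowest located minimum. At B3LYP/def2-SVP this step's barrier is 14.1 kcal/mol, at B3LYP-D3(BJ)/def2-SVP 14.9 kcal/mol: a move by +0.8 kcal/mol. Its class, 92 steps computed alike, has a median of +1.0 kcal/mol for that change, with eight of ten from +0.5 kcal/mol to +1.4 kcal/mol: this step lies inside that span. In eight of ten or more of these steps the class's median, added to the barrier at B3LYP/def2-SVP, gave the barrier at B3LYP-D3(BJ)/def2-SVP to within 0.5 kcal/mol: on a next step of the class computed alike allow for that much. For this step too the sum came within the allowance: 15.1 kcal/mol, 0.2 kcal/mol from its barrier at B3LYP-D3(BJ)/def2-SVP; without the median added the miss is 0.8 kcal/mol; this step is one of the 92 steps counted.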